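`[H]/N=[C:4]1/[C:5](C)=[C:7](N)[CH:2]1C`

Groups as drawn, around a four-membered carbon ring: C4 carries an exocyclic imine with its hydrogen on nitrogen, C5 a methyl group, C7 an amino group, and C2 a hydrogen and a methyl group: `[H]/N=[C:4]1/[C:5](C)=[C:7](N)[CH:2]1C>>C[C:5](/[C:7](N)=[CH:2]/C)=[C:4]=N`. The bonds that change in this step: a carbon-carbon bond breaks, two carbon-carbon single bonds become double bonds and a carbon-carbon double bond becomes a single bond; the members of its class, steps that start from one molecule, drawn from a public data set and recomputed here, share this pattern. Membership goes by the changing bonds and by which of them share an atom, not by what else the molecule bears; the largest member has 10 non-hydrogen atoms. The reactant is a cyclobutene: its ring double bond lies between C5 and C7, the imine carbon C4 is joined to C5, and C2 closes the ring between C4 and C7. C2 is the one ring atom drawn with four single bonds, and the methyl groups on C2 and C5 stand on the two ring atoms next to C4. C2-C4 breaks, which opens the ring. C2-C7 rises to a double bond, C7-C5 drops to a single bond, and C4-C5 rises to a double bond. At the saddle point C2, C4, C5 and C7 form a ring of four atoms. The product is an open-chain ketenimine: C4 now has double bonds to both C5 and its nitrogen, and the amino group on C7 stands on the new double bond to C2. B3LYP-D3(BJ)/def2-SVP, gas phase, for energies, geometries and harmonic frequencies alike; in this class one molecule passes through the saddle point, and both barriers count from the minimum at the reactant end of the path. A barrier with zero-point energy is the electronic barrier plus the change in the energy that vibrations retain at absolute zero. The electronic barrier of this step, 30.4 kcal/mol, becomes 28.1 kcal/mol with zero-point energy: the correction amounts to -2.3 kcal/mol. 35 steps of the class are counted: their median correction is -1.6 kcal/mol, and four of five run from -2.1 kcal/mol to -1.2 kcal/mol; this step's correction lies under that range. Taking 1.6 kcal/mol off the electronic barrier of each of these steps gave the one with zero-point energy to within 0.5 kcal/mol in at least four cases in five: the margin to keep. Here: 30.4 kcal/mol less 1.6 kcal/mol leaves 28.8 kcal/mol, against 28.1 kcal/mol computed: 0.7 kcal/mol apart, outside the margin.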